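`CC(C)(C)/[CH:8]=[CH:6]/[CH2:2][N:5]=[N+:1]=[N-:4]>>CC(C)(C)[C@@H:8]([CH:6]=[CH2:2])[N:4]=[N+:1]=[N-:5]`

`CC(=O)/[CH:8]=[CH:6]/[CH2:2][N:5]=[N+:1]=[N-:4]>>CC(=O)[C@@H:8]([CH:6]=[CH2:2])[N:4]=[N+:1]=[N-:5]`

Taken from left to right as drawn, each of the two reactions is a [3,3]-sigmatropic shift of an allylic azide (Winstein rearrangement).

Both reactions share the same six reacting atoms: the carbons C2, C6 and C8 and the nitrogens N5, N1 and N4. On the left-hand side of each reaction stands an open-chain azide. C2 is a methylene carbon bearing the azide group through N5, N1 is the middle atom of the nitrogen chain, and N4 is its free end; C2 is bonded to C6, and C6 is joined to C8 by a double bond. On the right-hand side stands an isomer in which the azide group sits on C8 through N4, N5 is the free end, and C2 is the terminal carbon of a vinyl group on C8. The right-hand side has the new bond N4-C8, and the bond N5-C2 is lost. C6-C8 drops to a single bond and C2-C6 rises to a double bond. C8 becomes a stereocentre, drawn with one configuration. The one group changed is the group on C8: the tert-butyl member has a tert-butyl group there, bonded through its quaternary carbon, and the acetyl member has an acetyl group, bonded through its carbonyl carbon. On both sides this group stands directly on C8, an atom whose bonds change. On the left-hand side, C6 lies between C8 and C2; on the right-hand side, C8 also holds N4.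

Gas phase and electronic energy are common to the four reaction energies; two reaction energies within 1.0 kcal/mol of each other are too close to call; otherwise the more negative one is named as the lower; reactants and products keep the structures optimised at B3LYP-D3(BJ)/def2-SVP, at whichever level their energy is computed; right-hand side less left-hand side, taken between the reactant and the product, each at its lowest located minimum: that is either member's reaction energy.

At B3LYP/def2-SVP, 1.8 kcal/mol is computed as the reaction energy of the tert-butyl member, 6.1 kcal/mol as that of the acetyl member; the difference comes to 4.3 kcal/mol, and the lower value belongs to the tert-butyl member.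

Taken at B3LYP-D3(BJ)/def2-SVP, the reaction energy is 0.1 kcal/mol in the tert-butyl member's case and 4.2 kcal/mol in the acetyl member's: the tert-butyl member is lower in reaction energy by 4.1 kcal/mol.

The acetyl member's reaction energy less the tert-butyl member's equals the energy of an exchange on paper, in which the acetyl member's reaction runs forwards and the tert-butyl member's backwards.

The tert-butyl member's reaction energy shifts by -1.7 kcal/mol between B3LYP/def2-SVP and B3LYP-D3(BJ)/def2-SVP; the acetyl member's shifts by -1.9 kcal/mol; the difference between the two changes by 0.2 kcal/mol, from +4.3 kcal/mol to +4.1 kcal/mol.

The count for this class covers 107 pairs built from 83 reactions: 0.4 kcal/mol is the median size of a difference's change, 0.6 kcal/mol that of a reaction energy's shift; in eight pairs out of ten the change is 0.9 kcal/mol or less; for the 82 pairs that can be ranked at B3LYP/def2-SVP, the ranking at B3LYP-D3(BJ)/def2-SVP is the same in 78, reversed in 1 and too close to call in 3; this pair is one of the pairs counted for the class.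

For a pair of the class that was not counted, no correction is applied: the difference at B3LYP/def2-SVP is taken over at B3LYP-D3(BJ)/def2-SVP, and eight times out of ten that misses by 0.9 kcal/mol or less; of the 82 ranked pairs the ranking survives in 78; for a single reaction energy the median shift is 0.6 kcal/mol: above a difference's 0.4 kcal/mol, yet under twice that; whether either level is right in itself, these counts do not say.

This pair's own difference changes by 0.2 kcal/mol between the two settings, within the rule's 0.9 kcal/mol; the tert-butyl member stays the lower member, at B3LYP/def2-SVP and at B3LYP-D3(BJ)/def2-SVP.

How often such an estimate holds was counted on some computed cases of the class; for further cases it may hold less often.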